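When the cyclopropyl group on a nitrogen is exchanged for a phenyl group, what becomes of the barrier to moving a silicon group from oxygen to that nitrogen, and what becomes of the transition state? The two reactants are `C[SiH:4](C)[O:3]/[CH:1]=[CH:5]\[CH:2]=[N:6]\C1CC1` and `C[SiH:4](C)[O:3]/[CH:1]=[CH:5]\[CH:2]=[N:6]\c1ccccc1`. Each has a dimethylsilyl group on O3, at one end of the chain O3, C1, C5, C2, N6, and the varied group on N6, at the other end. In the step, N6-Si4 forms and O3-Si4 breaks. Along the chain, C1-O3 rises to a double bond and C2-C5 rises to a double bond, while N6-C2 drops to a single bond and C5-C1 drops to a single bond. The cyclopropyl group is a three-membered ring of saturated carbons, and the phenyl group is a six-membered benzene ring. Neither ring changes a bond of its own in this step. The exchange sits directly on N6, an atom that gains a bond.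

Several questions are open. How high is the barrier in each member? Does the exchange alter the progress of the new bond at N6? Does the bond at O3, at the other end of the path of the silicon, respond as well? Where does the step end in each case?

The energies come first. The level is ωB97M-V/def2-TZVP//B3LYP-D3(BJ)/def2-SVP in the gas phase and the energies are given in electronic energy, unless something else is named; a barrier is counted from the reactant at its lowest located minimum. For the barrier itself, going from the cyclopropyl member to the phenyl member lowers the barrier in electronic energy above the reactant at its lowest located minimum at ωB97M-V/def2-TZVP//B3LYP-D3(BJ)/def2-SVP in the gas phase by 1.5 kcal/mol, from 8.0 kcal/mol to 6.5 kcal/mol.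

The transition states are the next place to look. The varied group stands on N6. The bond to take up now is N6-Si4, and then O3-Si4. How far has each of them come in the two saddle points? The bond orders are of Wiberg's kind, in the IAO basis, at B3LYP-D3(BJ)/def2-SVP. With the cyclopropyl group on the nitrogen, the calculation separates the two bonds: at the transition state of the cyclopropyl member, O3-Si4 is less advanced than N6-Si4. With the phenyl group in its place, at the transition state of the phenyl member, N6-Si4 is further along than O3-Si4. Set side by side, the two members are about the same in the mean share of their change in bond order that the two forming and breaking bonds have made, the share of its change in bond order that N6-Si4 has made, the share of its change in bond order that O3-Si4 has made and the synchronicity, all at the transition state. As for the position along the path, the transition state is central in both members.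

The two products are `C[SiH:4](C)[N:6](/[CH:2]=[CH:5]\[CH:1]=[O:3])C1CC1` and `C[SiH:4](C)[N:6](/[CH:2]=[CH:5]\[CH:1]=[O:3])c1ccccc1`, each with the silicon on N6 and a double bond between C1 and O3. For the energy of the whole step, the reaction energy in electronic energy between the separate, relaxed molecules of the two sides at ωB97M-V/def2-TZVP//B3LYP-D3(BJ)/def2-SVP in the gas phase for the cyclopropyl member, 2.6 kcal/mol, and that for the phenyl member, 2.3 kcal/mol, are about the same.

One further comparison remains, with the barriers taken where the structures were optimised. The barrier in electronic energy above the reactant at its lowest located minimum at B3LYP-D3(BJ)/def2-SVP in the gas phase for the cyclopropyl member, 6.0 kcal/mol, and that for the phenyl member, 7.0 kcal/mol, are about the same.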